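Student: Which bonds change when this nitrile sulfide meets this alkene, and how high is the barrier?

Tutor: A good place to begin is with the groups on the reacting atoms, as they are drawn in `Clc1ccc([C:5]#[N+:2][S-:9])cc1.N#CC[CH:6]=[CH2:3]>>N#CC[C@H:6]1[S:9][N:2]=[C:5](c2ccc(Cl)cc2)[CH2:3]1`. The step drawn here, read from left to right, is a 1,3-dipolar cycloaddition of a nitrile sulfide to an alkene.

Take the nitrile sulfide. C5 carries a benzene ring with a chlorine atom para to it, and it has a triple bond to N2. N2 bears a formal plus charge and is bonded to S9, which bears a formal minus charge and ends the chain. The chain of reacting atoms runs C5, N2, S9, with the aryl ring at its carbon end and nothing beyond its sulfur end.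

Now the alkene. Its double bond joins C3 and C6. C3 is a methylene end, with two hydrogens and no other group. C6 bears one hydrogen and a cyanomethyl group, a methylene carbon with the cyano group on it. The cyano group stands one carbon away from C6 and takes no part in the bond changes as drawn.

Which bonds change? Two bonds form: C5-C3 joins the carbon end of the chain to the methylene end of the alkene, and S9-C6 joins the sulfur end to the substituted alkene carbon. C3-C6 drops to a single bond. C5-N2, drawn as a triple bond in the reactant, is drawn as a double bond in the product. No bond is drawn as breaking.

These changes close a five-membered ring of three carbons, one nitrogen and one sulfur. C5 now bears the aryl ring, C6 is a new stereocentre with the cyanomethyl group and one hydrogen, C3 keeps its two hydrogens, and the formal charges are gone.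

Counted from the separated molecules; in this class two molecules meet at the saddle point; all at B3LYP-D3(BJ)/def2-SVP, geometries and harmonic frequencies too, as ideal gases at 298.15 K and 1 atm each. A Gibbs free energy of activation adds to the electronic barrier the changes in zero-point energy, thermal enthalpy and, times minus the temperature, entropy. A correction of +12.7 kcal/mol leads from 3.3 kcal/mol in electronic energy to 16.0 kcal/mol in free energy. Two molecules become one unit at the saddle point, so free motion turns into vibration: the entropy term alone comes to +12.2 kcal/mol. 491 reactions counted for the class: a median correction of +13.3 kcal/mol, four in five between +12.2 kcal/mol and +14.8 kcal/mol; here it lies inside that range. Adding 13.3 kcal/mol to the electronic barrier of each of these reactions gave the one in free energy to within 1.5 kcal/mol in at least four cases in five: the margin to keep. Here: 16.6 kcal/mol by the sum, 16.0 kcal/mol by the calculation: 0.6 kcal/mol apart, inside the margin.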